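Question: for the loss of methanol from `COC(=O)NC(C)C` to give `CC1(C)NC1=O` and `CO`, describe how the four changing bonds behave along the reaction path, where the transition state lies, and how high the barrier is.

Answer. The labelled reaction is `C[O:8][C:4](=O)N[CH:2](C)C>>C[C:2]1(C)N[C:4]1=O.C[OH:8]`. The reading starts from the drawn structures. C4 is the carbonyl carbon of the reactant; it bears the doubly bonded oxygen, the methoxy oxygen O8 and the nitrogen. The same nitrogen is bonded to C2, and C2 carries two methyl groups and the hydrogen H2. C2 and C4 are therefore separated by one atom, the nitrogen. In the products a ring of three atoms appears, made of C2, the nitrogen and C4, with the carbonyl oxygen still on C4 and both methyl groups still on C2. Methanol carries away O8 with its methyl group and with the former H2.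

Four bonds must change. C2-C4 forms and closes the ring. O8-H2 forms and completes the methanol. C2-H2 breaks, and C4-O8 breaks. The four reacting atoms C2, C4, O8 and H2 make up a ring of four atoms at the transition state.

Three questions are open. Do the four bonds change in one stage or in several, and in which order? Where on the path does the transition state come? How high is the barrier?

Two conventions are needed for the path. For the energies, the level is B3LYP-D3(BJ)/def2-SVP in the gas phase and the energies are given in electronic energy, unless something else is named; a barrier is counted from the minimum at the reactant end of the path. For the bonds, the bond orders are of Wiberg's kind, in the IAO basis and the charges are IAO charges.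

The walk begins on the reactant side of the top, and the thing to look at is the methoxy group on C4 and the hydrogen on C2. The calculation finds that 25% into the stretch of the path in which the bonds change, the electronic energy at B3LYP-D3(BJ)/def2-SVP in the gas phase stands at 64.9 kcal/mol above the minimum at the reactant end of the path; C2-C4 is 2.30 Å long (bond order 0.01), O8-H2 is 1.70 Å long (0.08), C2-H2 is 1.10 Å long (0.84), C4-O8 is 2.01 Å long (0.53).

The next thing to locate is the top of the path. According to the calculation, the transition state comes at 45% of the stretch of the path in which the bonds change. Its character is also settled: judged by how far the bond changes have come, the transition state is late.

The height of this point is the next question. The calculation gives a barrier of 97.6 kcal/mol in electronic energy above the minimum at the reactant end of the path at B3LYP-D3(BJ)/def2-SVP in the gas phase. The same geometries, taken with the second method, give a barrier of 101.4 kcal/mol in electronic energy above the minimum at the reactant end of the path at ωB97M-V/def2-TZVP//B3LYP-D3(BJ)/def2-SVP in the gas phase.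

Now the sequence of the bonds. As to the shape of the path, along the path the bonds change in one stage. For the hydrogen that moves from carbon to oxygen, along the path O8-H2 and C2-H2 change together. For the two bonds at the carbonyl carbon, along the path C4-O8 changes before C2-C4. For the hydrogen transfer set against the ring closure, along the path C2-C4 lags behind O8-H2.

What remains is the product end, where the methanol and the closing ring of three atoms are the things to inspect. There the calculation shows that 99% into the stretch of the path in which the bonds change, the electronic energy at B3LYP-D3(BJ)/def2-SVP in the gas phase stands at 74.1 kcal/mol above the minimum at the reactant end of the path; C2-C4 is 1.69 Å long (bond order 0.73), O8-H2 is 0.97 Å long (0.83), C2-H2 is 2.10 Å long (0.03), C4-O8 is 2.67 Å long (0.02).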